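`C[C:6](C)=[N:7][CH:1]=[O:5].[H][H]`

Two bonds have to be made and one has to be broken: C6-Ha forms, O5-Hb forms, and Hb-Ha breaks. The partners are `CC(C)=NC=O` and `[H][H]`, and the labelled equation is `C[C:6](C)=[N:7][CH:1]=[O:5].[H][H]>>C[CH:6](C)/[N:7]=[CH:1]\[OH:5]`. In the starting molecule the chain O5, C1, N7, C6 carries two double bonds as drawn, one at each end, with a single bond between C1 and N7. The hydrogen molecule adds across the two ends of this chain, Hb going to the oxygen and Ha to the carbon that bears the two methyl groups. The drawn product `C[CH:6](C)/[N:7]=[CH:1]\[OH:5]` shows what this does to the chain: C1-O5 drops to a single bond, C6-N7 drops to a single bond, and C1-N7 rises to a double bond. All of this happens in the same step. At the saddle point the reacting atoms form a ring of six, made up of the four chain atoms and the two hydrogens.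

The structures leave the energetic side of the step open. How high is the barrier for splitting the hydrogen molecule in this way? And how far does the answer depend on the level at which the energy is evaluated? The geometries of the saddle point and of the minima on both sides were optimised at B3LYP-D3(BJ)/def2-SVP, and every other level discussed below is a single point on those geometries. One convention needs stating before the energies: what follows is electronic energy at B3LYP-D3(BJ)/def2-SVP in the gas phase wherever nothing else is named, with each barrier counted from the separated molecules.

For the geometry's own level the calculation finds a barrier of 22.9 kcal/mol in electronic energy above the separated molecules at B3LYP-D3(BJ)/def2-SVP in the gas phase. The closest relative by name comes next, and it yields a barrier of 26.3 kcal/mol in electronic energy above the separated molecules at B3LYP/def2-SVP//B3LYP-D3(BJ)/def2-SVP in the gas phase. As for the shift, set against B3LYP-D3(BJ)/def2-SVP, B3LYP/def2-SVP//B3LYP-D3(BJ)/def2-SVP raises the barrier, counted from the separated molecules, by 3.4 kcal/mol, both in electronic energy in the gas phase.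

The two remaining levels differ from the geometry's own in both parts of their names. The first of them gives a barrier of 29.3 kcal/mol in electronic energy above the separated molecules at M06-2X/def2-TZVP//B3LYP-D3(BJ)/def2-SVP in the gas phase. Set against B3LYP-D3(BJ)/def2-SVP, M06-2X/def2-TZVP//B3LYP-D3(BJ)/def2-SVP raises the barrier, counted from the separated molecules, by 6.5 kcal/mol, both in electronic energy in the gas phase. The other single point returns a barrier of 28.6 kcal/mol in electronic energy above the separated molecules at ωB97M-V/def2-TZVP//B3LYP-D3(BJ)/def2-SVP in the gas phase. What is shown concerns these four levels and this one saddle point, and for the last of them, set against B3LYP-D3(BJ)/def2-SVP, ωB97M-V/def2-TZVP//B3LYP-D3(BJ)/def2-SVP raises the barrier, counted from the separated molecules, by 5.7 kcal/mol, both in electronic energy in the gas phase.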